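`c1ccc([C:1]2=[CH:9][C:7](=[O:4])[C:10](=[O:3])[O:6]2)c(C2OCCO2)c1>>c1ccc([C:1]([CH:9]=[C:7]=[O:4])=[O:6])c(C2OCCO2)c1.[C-:10]#[O+:3]`

`CCCc1ccccc1[C:1]1=[CH:9][C:7](=[O:4])[C:10](=[O:3])[O:6]1>>CCCc1ccccc1[C:1]([CH:9]=[C:7]=[O:4])=[O:6].[C-:10]#[O+:3]`

As drawn, from left to right, either reaction is a loss of carbon monoxide from a furan-2,3-dione to an alpha-oxoketene.

The single change between the two structures is one group on the benzene ring: the 1,3-dioxolan-2-yl member carries a 1,3-dioxolan-2-yl group there, and the propyl member a propyl group. Each reactant otherwise has the same skeleton, a benzene ring joined to a five-membered ring of four carbons and one oxygen, with two adjacent carbonyl groups. Within that ring, C1 bears the benzene ring and is bonded to O6 and, by a double bond, to C9. C9 is joined to C7, which carries O4; C7 is joined to C10, which carries O3; and C10 is bonded to O6.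

In both members two bonds break, O6-C10 and C10-C7. O6-C1 rises to a double bond, C7-C9 rises to a double bond, C10-O3 rises to a triple bond, and C9-C1 drops to a single bond. C10 and O3 make up the carbon monoxide, one of the two products. The other is an open chain on the benzene ring, in which C1 holds O6 as a ketone oxygen and C7 is the ketene carbon bearing O4.

The changed group stands ortho to the benzene carbon that bears C1, so three bonds separate its first atom from C1. That places it on no reacting atom and next to none. Its first atom is a ring carbon between two oxygens in the 1,3-dioxolan-2-yl member and a methylene end in the propyl member.

No lower barrier is named where the two lie within 1.0 kcal/mol; one set of geometries, from the gas phase, serves both media; a barrier means, for both members, the height above the reactant at its lowest located minimum; all barriers here are electronic energies from one level, B3LYP-D3(BJ)/def2-SVP. In the gas phase the calculation gives 29.9 kcal/mol for the 1,3-dioxolan-2-yl member and 28.2 kcal/mol for the propyl member; between the two lies a gap of 1.7 kcal/mol, the propyl member being the lower. The 1,3-dioxolan-2-yl member's barrier stands at 31.4 kcal/mol and the propyl member's at 30.0 kcal/mol in a conductor-like polarizable continuum model of toluene; the gap is 1.4 kcal/mol, and the lower barrier is the propyl member's. The barriers move by +1.5 kcal/mol for the 1,3-dioxolan-2-yl member and by +1.8 kcal/mol for the propyl member between the gas phase and the conductor-like model of toluene; with its sign, as the propyl member's barrier less the 1,3-dioxolan-2-yl member's, the gap reads -1.7 kcal/mol and then -1.4 kcal/mol: a move of 0.3 kcal/mol. Taking the counted pairs of the class together, 345 pairs of 238 reactions, the median size of a barrier's move is 1.6 kcal/mol, that of a gap's move 0.2 kcal/mol; 0.5 kcal/mol or less is the move of eight gaps in ten; of the 196 pairs whose gap is called in the gas phase, the order in the conductor-like model of toluene is the same in 185, the reverse in none and too close to call in 11; this pair is one of those counted. If a further pair of this class is in question, the gap in the conductor-like model of toluene is estimated as the gap in the gas phase, plus or minus 0.5 kcal/mol in eight cases of ten; a barrier by itself moves by 1.6 kcal/mol in the median, at least twice as far as a gap (0.2 kcal/mol); these numbers are on the change of medium alone, not on how true the continuum model is. This pair's own move of the gap, 0.3 kcal/mol, lies within the 0.5 kcal/mol that covers eight cases of ten; the order of the two holds, with the propyl member the lower in the gas phase as in the conductor-like model of toluene.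

How often such an estimate holds was counted on some computed cases of the class; for further cases it may hold less often.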